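Student: What exactly changes in this sulfur ring, and what stands on each side of the step?

Tutor: Let us take the groups on the reacting atoms straight from the drawing: `O=[S:1]1(=O)[CH2:2][CH:3]=[C:6](Oc2ccccc2)[CH2:5]1>>O=[S:1]=O.c1ccc(O[C:6]([CH:3]=[CH2:2])=[CH2:5])cc1`. S1 carries two doubly bonded oxygens and stands between two methylene carbons, C2 and C5. Next to C2 lies C3, a ring carbon with one hydrogen. Next to C5 lies C6, which carries the phenoxy group through its oxygen. C3 and C6 share the ring's double bond.

As drawn, from left to right, this step is a cheletropic loss of sulfur dioxide from a 3-sulfolene to a diene.

The left side is one molecule, a five-membered ring of one sulfur and four carbons. The right side has two molecules: sulfur dioxide, built on S1, and an open diene whose four-carbon chain runs C2, C3, C6, C5. Two bonds break, C2-S1 and C5-S1, and with both gone nothing joins S1 to that chain. The drawing marks no bond between atoms that were unconnected on the left: every link of the right side already stands in the ring. What is new on the product side lies in the bond orders between carbons. C2-C3 rises to a double bond, and C6-C5 rises to a double bond. C3-C6 drops to a single bond. C2 and C5, once the carbons bound to sulfur, are now the two methylene ends of the diene.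

In this class one molecule becomes two; a reaction energy here is the product side's energy less the reactant side's, taken between the separate, relaxed molecules of the two sides; geometries, harmonic frequencies and energies are all computed at B3LYP-D3(BJ)/def2-SVP in the gas phase; free energies are for ideal gases at 298.15 K, each species at 1 atm. This step has an electronic reaction energy of 5.9 kcal/mol; in free energy it stands at -10.5 kcal/mol: a correction of -16.4 kcal/mol. By itself the entropy term is -13.9 kcal/mol: each of the two products has translation and rotation of its own, where the one reactant had a single share; beside the entropy term stands -2.5 kcal/mol of zero-point energy and thermal enthalpy. Class aside, over 8,144 computed steps in which one molecule becomes two, none larger than 24 non-hydrogen atoms, around a median of -15.1 kcal/mol, four in five of the corrections lie from -17.1 kcal/mol to -13.3 kcal/mol; for a step whose class is not counted, that gives: electronic reaction energy less 15.1 kcal/mol, margin 2.0 kcal/mol. The margin is too narrow for some kinds of splitting, though, which take off about 18 kcal/mol. Counting this class alone, 493 steps give a median correction of -16.5 kcal/mol, four in five between -17.4 kcal/mol and -15.9 kcal/mol; this step lies inside that range. The finer rule puts the reaction energy in free energy of a further step of the class at its electronic reaction energy less 16.5 kcal/mol, margin 0.9 kcal/mol (how far that range reaches from its median); it is the correction's spread that the margin measures: how accurate the reaction energy is at this level is another matter. Worked on this step, the rule by the count of molecules gives -9.2 kcal/mol; computed: -10.5 kcal/mol; 1.3 kcal/mol apart, inside the count's margin of 2.0 kcal/mol. With the class known, 5.9 kcal/mol less 16.5 kcal/mol comes to -10.6 kcal/mol, which leaves 0.1 kcal/mol to the computed -10.5 kcal/mol, inside the class's margin of 0.9 kcal/mol; of the two the class's rule lands nearer. On the same geometries the more reliable ωB97M-V/def2-TZVP gives this step an electronic reaction energy of +16.4 kcal/mol.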